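`CC[C@:3]1(CC#N)[CH2:7][C:1](=O)[O:9]1`

You have two bonds to break in this step, C7-C3 and O9-C1, and you can find both in the drawing: `CC[C@:3]1(CC#N)[CH2:7][C:1](=O)[O:9]1>>CC[C:3](CC#N)=[O:9].O=[C:1]=[CH2:7]`. The step drawn here, read from left to right, is a [2+2] cycloreversion of a beta-lactone to a ketene and a carbonyl compound.

What do you have on the left? One molecule, `CC[C@:3]1(CC#N)[CH2:7][C:1](=O)[O:9]1`, built around a four-membered ring. Where do the two breaking bonds lie in it? C7-C3 and O9-C1 are opposite edges of the ring, and C7-C1 and C3-O9 are the two edges between them.

What do you have on the right? Two molecules, the ketone `CC[C:3](=[O:9])CC#N` and the ketene `[CH2:7]=[C:1]=O`. C3 and O9 belong to the ketone, C7 and C1 to the ketene.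

Does any pair of atoms become bonded that was apart on the left? None does. C3-O9 rises to a double bond, the carbonyl group of the ketone, and C7-C1 rises to a double bond in the ketene.

What sits at the reacting atoms? C3 carries an ethyl group and a cyanomethyl group and is a stereocentre as drawn; as the carbonyl carbon of the ketone it is a stereocentre no longer. C7 is a methylene carbon, and it becomes the methylene end of the ketene. C1 is the carbonyl carbon of the ring, and its carbonyl oxygen is the oxygen of the ketene.

Energies, geometries and harmonic frequencies alike come from B3LYP-D3(BJ)/def2-SVP, gas phase; in this class one molecule becomes two; each reaction energy is the difference between the separate, relaxed molecules of the two sides: what the product side has, less what the reactant side has; free energies are for ideal gases at 298.15 K, each species at 1 atm. For this step the calculation gives a reaction energy of 28.8 kcal/mol in electronic energy and of 10.4 kcal/mol in free energy: its correction is -18.4 kcal/mol. The entropy term alone comes to -14.4 kcal/mol: two molecules move and turn freely where one did, and what was vibration is now free motion; the remaining -4.0 kcal/mol of the correction comes from zero-point energy and thermal enthalpy. Whatever the class, over 8,144 computed steps in which one molecule becomes two, the largest with 24 non-hydrogen atoms, the median correction is -15.1 kcal/mol, four in five from -17.1 kcal/mol to -13.3 kcal/mol; for a similar step of a class not counted here: take 15.1 kcal/mol off its electronic reaction energy; margin 2.0 kcal/mol. The margin is too narrow for some kinds of splitting, though, which take off about 18 kcal/mol. Set apart as this class, 167 counted steps show a median correction of -17.5 kcal/mol, with -18.4 kcal/mol to -16.9 kcal/mol for four in five; the step told here stands at the lower end of that range. The class's rule gives a further step's reaction energy in free energy as its electronic reaction energy less 17.5 kcal/mol, give or take 0.9 kcal/mol, that range's farthest reach from its median; a margin here is on the correction alone, not on the reaction energy's own accuracy. For this step the coarser estimate is 13.7 kcal/mol, the computed value 10.4 kcal/mol: 3.3 kcal/mol away, outside the coarser rule's margin of 2.0 kcal/mol. With the class's median instead, 28.8 kcal/mol less 17.5 kcal/mol makes 11.3 kcal/mol, 0.9 kcal/mol away from the computed 10.4 kcal/mol, inside the class's margin of 0.9 kcal/mol; the nearer estimate is the class's.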